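What did the forecaster have in hand, and what was missing? It had the two drawn molecules, the list of bonds that change, and the name of the method. It had no energy, no length and no bond order. The drawn molecules are quickly told: partner A is `C=[C:6]=[NH:9]`, which bears C6 and N9, and partner B is `[H]/N=[c:4]1/o[c:7]1=O`, which bears C4 and C7. The whole step reads `C=[C:6]=[NH:9].[H]/N=[c:4]1/o[c:7]1=O>>[H]/N=[C:4]1/O[C:7](=O)[NH:9][C:6]1=C`. In partner B the atoms C4 and C7 share a ring of three atoms with one oxygen. C7 bears the carbonyl oxygen, and C4 bears the exocyclic imine. In the step C4-C6 forms, N9-C7 forms and C7-C4 breaks, so the small ring opens and the product `[H]/N=C1/OC(=O)NC1=C` holds a ring of five atoms.

From these drawings the forecaster reasoned that C7 should be the electrophilic carbon of the small ring. It thought that N9 would be the nucleophilic end of the other molecule. The forecaster expected N9 to approach C7 early, and it expected C4-C6 to remain the longer contact of the two at the saddle point. The forecaster argued that opening the small ring should release much energy, which it thought would pull the saddle point toward the reactant side. It reasoned that stretching the ring bond and arranging two new bonds would push the other way. The forecaster concluded that the saddle point would be central. It guessed a barrier of moderate height.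

What must be known first? The geometry of the saddle point, where the reacting atoms form a ring of four atoms. For the carbon-carbon contact the optimised structure has C4-C6 measuring 2.40 Å at the transition state, against C4-C6 measuring 1.50 Å at the product end of the path. The blind forecast of 2.35 Å for C4-C6 at the transition state came out 0.05 Å too short, which counts as a hit. And the contact between nitrogen and the carbonyl carbon? There the calculation finds N9-C7 measuring 1.48 Å, and the path ends with N9-C7 measuring 1.38 Å at the product end of the path. On this distance, the blind forecast of 2.05 Å for N9-C7 at the transition state came out 0.57 Å too long. The ring bond itself goes from C7-C4 measuring 1.43 Å at the reactant end of the path to C7-C4 measuring 1.69 Å at the transition state.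

Lengths alone do not say how far each bond has come. For that a convention is needed: the charges are IAO charges and the bond orders are of Wiberg's kind, in the IAO basis, at B3LYP-D3(BJ)/def2-SVP. By this count N9-C7 has made 76% of its change in bond order at the transition state, while C7-C4 has made 43% of its change in bond order. For the remaining bond, C4-C6 has made 17% of its change in bond order. Averaged over them, the three forming and breaking bonds have made 45% of their change in bond order on average. As to where the saddle point lies on the path, the blind forecast that the transition state would be central holds: the saddle point is central.

How is charge shared between the two molecules at that point? In the calculation partner A has given up 0.33 e of charge at the transition state.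

What does it cost to get there? Before any energy is named, its terms have to be fixed: the level is ωB97M-V/def2-TZVP//B3LYP-D3(BJ)/def2-SVP in the gas phase and the energies are given in electronic energy, unless something else is named; a barrier is counted from the complex of the two partners. One part of the question is what each molecule pays to take up its shape at the saddle point, and here the electronic distortion energy of partner B at B3LYP-D3(BJ)/def2-SVP in the gas phase, 39.3 kcal/mol, is larger than that of partner A, 15.5 kcal/mol. Between them the calculation has an electronic interaction energy of -20.2 kcal/mol between the two distorted partners at the transition state at B3LYP-D3(BJ)/def2-SVP in the gas phase. The end of the path is also worth knowing, and it comes with a reaction energy in electronic energy between the minima at the two ends of the path at ωB97M-V/def2-TZVP//B3LYP-D3(BJ)/def2-SVP in the gas phase that comes to -79.0 kcal/mol. Does the height depend on the functional? Keeping the structures of the saddle point and of the minima on both sides as B3LYP-D3(BJ)/def2-SVP gave them, the barrier in electronic energy above the complex of the two partners in the gas phase is 40.7 kcal/mol at B3LYP-D3(BJ)/def2-SVP, 45.1 kcal/mol at M06-2X/def2-TZVP and 45.5 kcal/mol at ωB97M-V/def2-TZVP. For the height of the climb, the blind forecast of 17.0 kcal/mol for the barrier in electronic energy above the complex of the two partners at ωB97M-V/def2-TZVP//B3LYP-D3(BJ)/def2-SVP in the gas phase came out 28.5 kcal/mol too low.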